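I look at the drawing: `C1(=O)C(=C(C([C@@]1(c1cc(Br)c(O)c(Br)c1)c1cc(c(OC[CH:9]=[CH2:2])[c:5]c1)Br)=O)c1cc(c(c(Br)c1)O)Br)C(OC)=O>>O=C1[C@](c2cc(Br)c3[c:5]([CH2:2][CH:9]CO3)c2)(C(=O)C(c2cc(c(c(Br)c2)O)Br)=C1C(=O)OC)c1cc(Br)c(O)c(c1)Br`. C5 is a ring carbon of the aryl group, and it has an open valence and carries no hydrogen. One neighbour of C5 bears the allyloxy oxygen. The other neighbour is a ring carbon with a hydrogen. A bromine sits on the next ring carbon beyond the oxygen-bearing one. From that oxygen the chain runs through a methylene group to C9, and C9 is doubly bonded to C2. C9 carries the chain. C2 is the terminal methylene carbon, with two hydrogens.

As drawn, the step is a six-membered ring closure by an aryl radical on an allyl group.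

Now the bonds. C2-C5 forms. C2-C9 turns into a single bond. As drawn, nothing breaks. In the product, the open valence sits on C9, inside the new ring.

I have two questions for the transition state. How far apart are C2 and C5 there? How much has the double bond stretched?

I take the forming bond, and the optimised saddle point shows C2-C5 of length 2.32 Å in the transition structure, while the product has C2-C5 at 1.51 Å in the path's last minimum. For the double bond I line up three structures: the reactant has C2-C9 measuring 1.32 Å in the path's first minimum, the saddle point has C2-C9 measuring 1.34 Å at the saddle point, and the product has C2-C9 at 1.49 Å in the path's last minimum.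

Now I need energies. For these, gas-phase free energy (298 K, 1 atm, Grimme's treatment of low modes) is meant, measured from the starting minimum. Geometries and energies rest on a neural network potential named OrbMol v2.

How high is the climb? The closure costs a barrier that comes to 7.7 kcal/mol. The path started from a single starting conformer.

Where does the step finish? I write down a -36.7 kcal/mol reaction energy between the two end minima. The potential approximates ωB97M-V with def2-TZVPD.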